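A: Start with the drawing: `CC[C:9](=[O:7])[C:6](C)(C)[B:3](OC)OC>>CC[C:9]([O:7][B:3](OC)OC)=[C:6](C)C`. B3 carries two methoxy groups and is bound to C6. C6 carries two methyl groups and is bound to the carbonyl carbon C9, and C9 carries the ethyl group.

B: And the other reaction?

A: `CO[B:3](OC)[C:6](C)(C)[C:9](CC#N)=[O:7]>>CO[B:3](OC)[O:7][C:9](CC#N)=[C:6](C)C`. The reacting atoms are the same: B3-O7 forms and B3-C6 breaks. C6-C9 rises to a double bond, and C9-O7 drops to a single bond. In the product, B3 carries three oxygens.

B: Where does the change sit?

A: On C9. That atom is in neither of the bonds drawn as forming or breaking, but it is bound to both C6 and O7. Each member has a methylene carbon on C9. That carbon carries a methyl group in the ethyl member and a cyano group in the cyanomethyl member.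

B: What should a cyano group in that position do to the barrier?

A: The forecaster pictured negative charge gathering on O7 and C6 at the transition state. The cyano group should withdraw electron density through the carbon chain and stabilise that charge. The same withdrawal would make O7 a poorer donor toward boron. The forecaster judged that the stabilising effect would outweigh the poorer donation. The forecaster expected the cyanomethyl member to have the lower barrier, and it guessed how wide the gap would be.

B: Then the barriers.

A: Unless the sentence names something else, read every energy as electronic energy at ωB97M-V/def2-TZVP on geometries from B3LYP-D3(BJ)/def2-SVP in the gas phase and every barrier as measured from the reactant at its lowest located minimum. The blind forecast that the cyanomethyl member would have the lower barrier does not hold: the barrier in electronic energy above the reactant at its lowest located minimum at ωB97M-V/def2-TZVP//B3LYP-D3(BJ)/def2-SVP in the gas phase for the cyanomethyl member, 27.4 kcal/mol, is higher than that for the ethyl member, 25.2 kcal/mol.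

B: And the gap between the two members?

A: The barrier in electronic energy above the reactant at its lowest located minimum at ωB97M-V/def2-TZVP//B3LYP-D3(BJ)/def2-SVP in the gas phase of the cyanomethyl member lies 2.2 kcal/mol above that of the ethyl member. The blind forecast of 1.5 kcal/mol for the gap by which the cyanomethyl member would lie below the other, both barriers taken in electronic energy above the reactant at its lowest located minimum at ωB97M-V/def2-TZVP//B3LYP-D3(BJ)/def2-SVP in the gas phase, came out 3.7 kcal/mol too large.

B: Now the transition states. O7 is bound to C9, the atom with the new group, and O7 is the atom that takes up boron. What does B3-O7 look like?

A: In the optimised structures, B3-O7 at the transition state of the cyanomethyl member, 1.64 Å, is longer than that bond at the transition state of the ethyl member, 1.58 Å.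

B: And the bond on the other side of boron, B3-C6?

A: The structures show B3-C6 at 1.86 Å at the transition state of the ethyl member, beside B3-C6 at 1.83 Å at the transition state of the cyanomethyl member.

B: How far has each bond come on its way from reactant to product?

A: By bond order is meant the Wiberg bond order in the IAO basis, at B3LYP-D3(BJ)/def2-SVP. The two members are about the same in the share of its change in bond order that B3-O7 has made and the share of its change in bond order that B3-C6 has made, all at the transition state. Along the path, the transition state is central in both members.

B: Where does the step end?

A: With the boron on oxygen and the double bond between C6 and C9, the reaction energy in electronic energy between the reactant and the product, each at its lowest located minimum at ωB97M-V/def2-TZVP//B3LYP-D3(BJ)/def2-SVP in the gas phase for the ethyl member, -16.3 kcal/mol, and that for the cyanomethyl member, -17.2 kcal/mol, are about the same.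

B: One check remains. What do the barriers look like from the geometry calculation itself?

A: There, the barrier in electronic energy above the reactant at its lowest located minimum at B3LYP-D3(BJ)/def2-SVP in the gas phase for the cyanomethyl member, 29.1 kcal/mol, is higher than that for the ethyl member, 26.5 kcal/mol.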